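`C[N+:3](C)([O-:4])[CH2:6]/[CH:8]=[CH:7]/c1cccnc1>>C[N:3](C)[O:4][C@H:7](c1cccnc1)[CH:8]=[CH2:6]`

`C[N+:3](C)([O-:4])[CH2:6]/[CH:8]=[CH:7]/C1CC1>>C[N:3](C)[O:4][C@@H:7](C1CC1)[CH:8]=[CH2:6]`

Read from left to right, both reactions drawn here are of one class: each is a [2,3]-Meisenheimer rearrangement of an allylic amine oxide.

The single change between the two starting materials is the group on C7: a 3-pyridyl group in the 3-pyridyl member, a cyclopropyl group in the cyclopropyl member. The rest of the two drawings is identical, except that the products are drawn with opposite configurations at C7; the hand drawn is arbitrary, as each reaction gives both enantiomers. Each starting material is a neutral molecule with separated formal charges. N3 carries the positive charge, two methyl groups, the negatively charged O4 and a three-carbon allyl chain attached through C6. That chain runs from C6 to C8 and on to C7, with the double bond between C8 and C7.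

In both members, one new bond forms, C7-O4, and one bond breaks, C6-N3. Along the chain, C7-C8 drops to a single bond and C8-C6 rises to a double bond. The changed group therefore stands directly on a reacting atom: C7 is the carbon that takes up the new bond to O4. Neither the pyridine ring nor the cyclopropane ring has a bond that forms or breaks.

Each product has lost its formal charges. N3 keeps its two methyl groups and is bonded to O4, and O4 is bonded to C7. C7 now carries the changed group, a hydrogen and a vinyl group made of C8 and C6, with a terminal methylene at C6. Each product is drawn with one configuration at C7.

A gap is called only where it is larger than 1.0 kcal/mol; both media use one set of geometries, optimised in the gas phase; every barrier below is an electronic energy at B3LYP-D3(BJ)/def2-SVP; either member's barrier starts from the reactant at its lowest located minimum.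

In the gas phase the barrier is 9.3 kcal/mol for the 3-pyridyl member and 9.9 kcal/mol for the cyclopropyl member; at 0.6 kcal/mol apart the two are too close to call.

In a conductor-like polarizable continuum model of acetonitrile, the 3-pyridyl member has a barrier of 13.7 kcal/mol and the cyclopropyl member one of 14.9 kcal/mol: the 3-pyridyl member has the lower barrier, by 1.2 kcal/mol.

The barriers move by +4.4 kcal/mol for the 3-pyridyl member and by +5.0 kcal/mol for the cyclopropyl member between the gas phase and the conductor-like model of acetonitrile; taken as the cyclopropyl member's barrier less the 3-pyridyl member's, the gap is +0.6 kcal/mol in the gas phase and +1.2 kcal/mol in the conductor-like model of acetonitrile, a move of 0.6 kcal/mol.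

For the 128 pairs counted in this class, which 81 reactions make up, barriers move by 4.5 kcal/mol in the median, gaps by 0.8 kcal/mol, each taken without its sign; in eight of ten pairs the gap moves by 1.3 kcal/mol at most; the order that is called in the gas phase, in 64 pairs, stands in the conductor-like model of acetonitrile in 56, is turned round in none and is too close to call in 8; this pair is among those counted.

For a further pair of this class, what the gap is in the gas phase serves as the estimate in the conductor-like model of acetonitrile, and eight of ten stay within 1.3 kcal/mol of that; a single barrier is another matter: its median move, 4.5 kcal/mol, is at least twice the gap's, 0.8 kcal/mol; the 1.3 kcal/mol comes from the spread of the gaps' moves and says nothing of the error of the continuum model.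

The gap of this pair moves by 0.6 kcal/mol, which lies within the 1.3 kcal/mol that covers eight cases of ten; too close to call in the gas phase, the pair's order is called in the conductor-like model of acetonitrile: the 3-pyridyl member has the lower barrier.

How often such an estimate holds was counted on some computed cases of the class; for further cases it may hold less often.

Outside that comparison, on the same geometries, the more reliable ωB97M-V/def2-TZVP gives gas-phase barriers of 20.3 kcal/mol for the 3-pyridyl member and 20.1 kcal/mol for the cyclopropyl member.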